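Start from `C[CH:9]=[O:6]` and `N[NH:7][CH3:4]`, which end up as `C[C@H:9]([O:6][CH3:4])[NH:7]N` in the first reaction. Next come `CC(C)(N)[CH:8]=[O:1]` and `O=[CH:3]O`, which end up as `CC(C)(N)[CH2:8][O:1][C:3](=O)O` in the second reaction. I read a drawing the way I read the labels on reagent bottles: what is each thing, and what does it carry?

The opening pair in the first reaction is acetaldehyde and methylhydrazine. The aldehyde has a methyl group on its carbonyl carbon, C9, which also carries one hydrogen, and O6 is the carbonyl oxygen. The hydrazine has two nitrogens joined to each other. N7 carries a hydrogen and the methyl carbon C4, and its neighbour is an amino nitrogen at the end of the chain.

Now the bonds. N7-C9 forms, joining the hydrazine to the aldehyde carbon. C4-O6 forms, putting the methyl group on the carbonyl oxygen. C4-N7 breaks, and the methyl group leaves the nitrogen that carried it. C9-O6 drops to a single bond. The hydrogen on N7 stays where it was drawn, and so does the amino end. At the transition state N7, C9, O6 and C4 make a ring of four atoms. The product has lost its carbonyl group. In its place stands C9, bearing a methyl group, a hydrogen, a methoxy group and the hydrazine nitrogen. That carbon is a stereocentre in the drawing, and neither starting structure has one.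

The second reaction opens with an aldehyde again, this time beside formic acid. The aldehyde carbon, C8, carries one hydrogen, and O1 is its carbonyl oxygen. C8 stands next to a carbon bearing two methyl groups and an amino group. In formic acid, C3 carries a carbonyl oxygen, a hydroxyl group and H3, the hydrogen sitting directly on that carbon.

Here C3-O1 forms, tying the acid carbon to the aldehyde oxygen. C8-H3 forms, putting the hydrogen from the acid on the aldehyde carbon. C3-H3 breaks, and C8-O1 drops to a single bond. At the transition state C8, O1, C3 and H3 make a ring of four atoms. The amino group, the two methyl groups and the hydroxyl hydrogen of the acid stay where they were drawn. At the end C8 is a methylene carbon with two hydrogens, tied through O1 to C3. C3 now carries three oxygens: O1, the carbonyl oxygen and the hydroxyl oxygen. That end of the molecule has become a monoester of carbonic acid, and the aldehyde group is gone.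

Lay the two drawings next to each other and some things line up. Each reaction starts with an aldehyde whose carbon-oxygen double bond ends as a single bond, and each aldehyde oxygen ends up bonded to a new carbon. The aldehyde carbon picks up a new neighbour in each, a nitrogen in one and a hydrogen in the other. What travels is another matter: a methyl group passes from nitrogen to oxygen in the first reaction, and a hydrogen passes from carbon to carbon in the second reaction. The partners look different too, a hydrazine with its two nitrogens against an acid with its two oxygens, and only the second aldehyde has an amino group on the neighbouring carbon. Side by side on the page, in the second reaction a hydrogen is among the atoms whose bonds form or break, in the first reaction none is; both start from two molecules and end as one; the two are paired because their electronic barriers lie within 5.0 kcal/mol, their heavy atoms within three, they share no molecule and are not of one class.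

Bonds to hydrogen sit on the methyl groups, the aldehyde carbons and the nitrogens of both drawings, and formic acid adds one on its hydroxyl oxygen and one on its carbon.

Each barrier is counted from the separated molecules; all stand at ωB97M-V/def2-TZVP on geometries from B3LYP-D3(BJ)/def2-SVP in the gas phase. Temperature 298.15 K; zero-point and thermal terms from a frequency calculation at B3LYP-D3(BJ)/def2-SVP.

From electronic energy to free energy, the first reaction's barrier in kcal/mol reads 63.0 (electronic energy), 64.2 (zero-point energy added), 63.3 (enthalpy), 76.1 (free energy, harmonic, 1 atm), 74.3 (free energy, low modes after Grimme, 1 M).

The barrier of the second reaction, kind by kind, in kcal/mol: 65.7 (electronic energy), 64.9 (with zero-point energy), 64.3 (enthalpy), 77.1 (free energy, harmonic, 1 atm), 75.4 (free energy, low modes after Grimme, 1 M).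

At 298.15 K a move of the standard state from 1 atm to 1 M takes 1.9 kcal/mol (RT ln 24.46) off both free-energy barriers: two molecules become one saddle point in each reaction. The low modes' treatment after Grimme moves the first reaction's barrier by +0.1 and the second's by +0.2 kcal/mol in the last step, apart from the standard state.

The second reaction's barrier is the higher in both: by 2.7 kcal/mol in electronic energy and by 1.1 kcal/mol in free energy (low modes after Grimme, 1 M), a gap narrower by 1.6 kcal/mol. Zero-point energy changes the first reaction's barrier less the second's by +2.0, the step to enthalpy by -0.3, the step to free energy by 0.0 and the last step by -0.1 kcal/mol; a plus raises the first reaction's barrier against the second's. Of the four steps zero-point energy moves the gap most; in 57 of every 100 pairs of this kind (a hydrogen at the changing bonds in one reaction alone; both from two molecules to one) chosen as this one is, computed alike, in which one step leads at all, the same step leads. Zero-point energy shifts the second reaction's barrier by -0.8 and the first reaction's by +1.2 kcal/mol; the lower of the two steps is the second reaction's.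

C3-H3 breaks in the second reaction, and in the drawing it sits on the formic acid, joining H3 to the carbon that also carries the carbonyl oxygen and the hydroxyl group. Before anything changes the first reaction has ten bonds to hydrogen as drawn, the second eleven. The first reaction has ten modes above 2,500 cm-1 in the two separate molecules and ten at the saddle point; the second has eleven and ten; in both the first count equals the number of bonds to hydrogen atoms; the second reaction has one such mode fewer at its saddle point and one bond to hydrogen that breaks, C3-H3; the first reaction has none fewer and none that breaks. Of the two zero-point steps the modes above 2,500 cm-1 give +0.8 in the first reaction and -4.0 kcal/mol in the second, the lower in the second reaction; all other modes together give +0.4 in the first and +3.2 kcal/mol in the second. The zero-point step is the lower where a hydrogen is among the atoms whose bonds form or break, as in 67 of 100 pairs of this kind; here every pair of the kind is counted, whichever step leads, and only the two zero-point steps are compared. The modes above 2,500 cm-1 are the stretches of the bonds to hydrogen; in the second reaction the hydrogen whose bond breaks has no such stretch at the saddle point, and that stretch's zero-point energy comes off the barrier; the modes above 2,500 cm-1 put 4.8 kcal/mol between the two zero-point steps, and all other modes together close 2.8 kcal/mol of that gap again.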